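The reactant is an allylic cyanate: one saturated carbon carries a vinyl group, a tert-butoxy group and a cyanate group bound through its oxygen. The product is an isocyanate attached through nitrogen to a methylene group next to an enol ether double bond.

`CC(C)(C)O[C@@H:1]([CH:5]=[CH2:2])[O:8][C:7]#[N:6]>>CC(C)(C)O/[CH:1]=[CH:5]\[CH2:2][N:6]=[C:7]=[O:8]`

As drawn, N6-C2 forms and O8-C1 breaks, and the reacting atoms make a ring of six atoms at the transition state.

Reactant end of the path, transition state, product end: in that order, the labelled atoms' IAO charges, at B3LYP-D3(BJ)/def2-SVP, in e: N6 -0.32, -0.44, -0.31; C7 0.30, 0.33, 0.50; O8 -0.33, -0.47, -0.39; C1 0.28, 0.23, 0.07; C5 -0.16, -0.19, -0.23; C2 -0.25, -0.16, -0.12.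

N6 is the terminal nitrogen of the cyanate group, triply bonded to C7 in the drawing of the reactant and bonded to the methylene carbon C2 in the product; N6 is more negative at the transition state than at either end of the path: by 0.12 e than at the reactant end, by 0.13 e than at the product end. O8 is the cyanate oxygen, which links C7 to the carbon C1 that also bears the tert-butoxy group, and the largest shift toward negative charge among the labelled atoms on the way to the transition state is O8's: 0.14 e.

The Wiberg bond orders (IAO basis, at B3LYP-D3(BJ)/def2-SVP) of the bonds that change, again at the reactant end of the path, the transition state and the product end: N6-C2 0.00, 0.11, 0.97; O8-C1 0.77, 0.23, 0.00; C7-O8 1.18, 1.48, 1.83; C1-C5 1.01, 1.23, 1.82; N6-C7 2.74, 2.44, 2.02; C5-C2 1.96, 1.69, 1.01.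

O8-C1 is the single bond from the cyanate oxygen to the allylic carbon, and N6-C2 joins the nitrogen to the former vinyl terminus; at the transition state O8-C1, which breaks, has gone through 70% of its change in bond order, the most among the bonds that form or break, and N6-C2, which forms, through 11%, the least. Over the bonds that form or break (N6-C2 and O8-C1), and not over those that only change their order, the synchronicity at the transition state comes to 0.28; at 1 all of them would have gone through the same share of their change in bond order.

Added up over the changing bonds that end at one atom, the Wiberg orders at the reactant end of the path, at the transition state and at the product end come to: N6 (N6-C2 and N6-C7): 2.74, 2.55, 2.99, lowest at the transition state; O8 (O8-C1 and C7-O8): 1.95, 1.71, 1.83, lowest at the transition state. Where a labelled atom with two or more changing bonds is more negative at the transition state than at either end of the path, the sum of these bonds' orders is lowest at the transition state, by 0.10 or more against both ends, in 95 of every 100 such atoms in the steps computed for this set as this one was, neither lowest nor highest by that much in 5, and highest in 0; N6 belongs to the 95 with the lowest sum at the transition state.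

For the passage of the cyanate group from C1 to C2, the calculation gives a barrier in electronic energy above the reactant at its lowest located minimum at ωB97M-V/def2-TZVP//B3LYP-D3(BJ)/def2-SVP in the gas phase that comes to 12.7 kcal/mol.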